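In `N#C[C:8]1(C#N)[CH2:1][N:3]1c1ccc(-c2ccccc2F)cc1>>N#C[C-:8](C#N)[N+:3](c1ccc(-c2ccccc2F)cc1)=[CH2:1]` two bonds change, C8-C1 and N3-C1. C8-C1 breaks. N3-C1 gains double-bond character. No new bond forms.

I read the left side now. The reactant has a three-membered ring. Its atoms are C8, C1 and N3. C8 carries two cyano groups. C1 is a methylene end. N3 carries an aryl group with a fluorophenyl ring on it. Then I read the right side. N3 bears a formal plus charge and C8 a formal minus charge. N3 and C8 stay bonded, so the ring is gone.

The step drawn here, read from left to right, is a ring opening of an aziridine to an azomethine ylide.

That settles the bond changes. The energy is still open. How high is the saddle point? How does that height move as I go from one kind of energy to the next? And where does the step end?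

What follows is electronic energy at ωB97M-V/def2-TZVP on geometries from B3LYP-D3(BJ)/def2-SVP in the gas phase wherever nothing else is named, with each barrier counted from the reactant at its lowest located minimum.

I start with the plain height. The saddle point stands at a barrier of 32.4 kcal/mol in electronic energy above the reactant at its lowest located minimum at ωB97M-V/def2-TZVP//B3LYP-D3(BJ)/def2-SVP in the gas phase.

Now I bring in the vibrations at their zero point. With them I write down a barrier of 31.0 kcal/mol in electronic energy with zero-point energy above the reactant at its lowest located minimum at ωB97M-V/def2-TZVP//B3LYP-D3(BJ)/def2-SVP in the gas phase. Going from electronic energy to electronic energy with zero-point energy at B3LYP-D3(BJ)/def2-SVP in the gas phase lowers the barrier, counted from the reactant at its lowest located minimum, by 1.4 kcal/mol.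

Enthalpy is my next stop. The enthalpy of activation is the enthalpy of the saddle point minus that of the reactant, which adds thermal and pressure-volume terms to the electronic and zero-point energy. The calculation places it at a barrier of 31.0 kcal/mol in enthalpy above the reactant at its lowest located minimum at ωB97M-V/def2-TZVP//B3LYP-D3(BJ)/def2-SVP in the gas phase.

Free energy comes next, with every mode treated as harmonic. I write down a barrier of 30.8 kcal/mol in free energy (harmonic, 1 atm) above the reactant at its lowest located minimum at ωB97M-V/def2-TZVP//B3LYP-D3(BJ)/def2-SVP in the gas phase. Going from electronic energy to free energy (harmonic, 1 atm) at B3LYP-D3(BJ)/def2-SVP in the gas phase lowers the barrier, counted from the reactant at its lowest located minimum, by 1.6 kcal/mol.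

I change the treatment of the low modes. That route gives a barrier of 30.9 kcal/mol in free energy (low modes after Grimme, 1 atm) above the reactant at its lowest located minimum at ωB97M-V/def2-TZVP//B3LYP-D3(BJ)/def2-SVP in the gas phase.

The standard state is the last thing I change. The harmonic route now gives a barrier of 30.8 kcal/mol in free energy (harmonic, 1 M) above the reactant at its lowest located minimum at ωB97M-V/def2-TZVP//B3LYP-D3(BJ)/def2-SVP in the gas phase. The low-mode route gives a barrier of 30.9 kcal/mol in free energy (low modes after Grimme, 1 M) above the reactant at its lowest located minimum at ωB97M-V/def2-TZVP//B3LYP-D3(BJ)/def2-SVP in the gas phase.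

That leaves the far end of the path, the open form `C=[N+](c1ccc(-c2ccccc2F)cc1)[C-](C#N)C#N`. I get a reaction energy in electronic energy between the minima at the two ends of the path at B3LYP-D3(BJ)/def2-SVP in the gas phase that comes to -1.3 kcal/mol. I also get a reaction energy in electronic energy between the minima at the two ends of the path at ωB97M-V/def2-TZVP//B3LYP-D3(BJ)/def2-SVP in the gas phase that comes to 6.8 kcal/mol.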